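`CC(C)(C[CH2:5][OH:1])[C:8](N)=[O:3]`

What has to happen to C8-H5, O3-H1, C5-H5 and O1-H1 in `CC(C)(C[CH2:5][OH:1])[C:8](N)=[O:3]>>CC(C)(C[CH:5]=[O:1])[CH:8](N)[OH:3]`?

The class of this step gathers steps that start from one molecule, drawn from two public data sets and recomputed at one level, in each of which, as here, a carbon-hydrogen bond forms, a hydrogen-oxygen bond forms, a carbon-hydrogen bond breaks, a hydrogen-oxygen bond breaks, a carbon-oxygen single bond becomes a double bond and a carbon-oxygen double bond becomes a single bond. For the class it counts which bonds change and which of them share an atom, nothing else in the molecule; no member has more than 10 non-hydrogen atoms.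

What is the reactant? It is one open-chain molecule that holds a primary alcohol and a primary amide. C5 is the alcohol carbon: it bears H5, a second hydrogen and O1, and O1 carries H1. C8 is the amide carbon: it bears an amino group and a double bond to O3. Between C5 and C8 stand a methylene group and a quaternary carbon with two methyl groups.

Where do the two hydrogens go? C5-H5 breaks and C8-H5 forms: H5 passes from C5 to C8. O1-H1 breaks and O3-H1 forms: H1 passes from O1 to O3. C5-O1 rises to a double bond, and C8-O3 drops to a single bond.

Which atoms react at the saddle point? C5, H5, C8, O3, H1 and O1 form a ring of six atoms there.

What is new in the product? C5 is now an aldehyde carbon, and C8 now bears the former H5 and a hydroxyl group beside its amino group.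

The two barriers told here count from the minimum at the reactant end of the path; in this class one molecule passes through the saddle point; all at B3LYP-D3(BJ)/def2-SVP in the gas phase, the geometries and harmonic frequencies too. To the electronic barrier is added the change in zero-point energy, the energy that a molecule's vibrations keep even at absolute zero. -4.7 kcal/mol: that is the correction of this step, whose barrier is 49.7 kcal/mol in electronic energy and 45.0 kcal/mol with zero-point energy. Four in five of 76 counted steps of the class show a correction from -5.1 kcal/mol to -3.3 kcal/mol, median -4.2 kcal/mol; this step's correction lies inside that range. An estimate for a further step of the class: its electronic barrier with 4.2 kcal/mol taken off, give or take 0.9 kcal/mol; at least four counted steps in five bear that out. Here: 49.7 kcal/mol less 4.2 kcal/mol leaves 45.5 kcal/mol, against 45.0 kcal/mol computed: 0.5 kcal/mol apart, inside the margin.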